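`C[C:5]([O:1][C@@H:9](C(N)=O)[CH:2]=[CH2:6])=[CH2:3]`

In each of the five members the carbon labelled C9 carries the group that varies, and the same carbon is bonded to O1 and to the vinyl carbon C2, whose double bond runs to the methylene end C6. On the other side of O1 stands C5, which bears a methyl group and a double bond to the methylene end C3. The carbamoyl member, `C=C[C@@H](OC(=C)C)C(N)=O`, rearranges as `C[C:5]([O:1][C@@H:9](C(N)=O)[CH:2]=[CH2:6])=[CH2:3]>>C[C:5](=[O:1])[CH2:3][CH2:6]/[CH:2]=[CH:9]\C(N)=O`, and its four relatives carry the same labels on the same reacting atoms. One new bond, C3-C6, forms, and one bond, O1-C9, breaks. C5-O1 rises to a double bond, C9-C2 rises to a double bond, C3-C5 drops to a single bond and C2-C6 drops to a single bond. At the transition state the reacting atoms form a ring of six atoms in every member.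

The groups on C9 fall into three kinds as drawn. In the carbamoyl member and in the acetyl member, `[CH2:6]=[CH:2][C@@H:9]([O:1][C:5](=[CH2:3])C)C(C)=O`, the atom attached to C9 is a carbonyl carbon, carrying an amino group in the carbamoyl member and a methyl group in the acetyl member. In the 3-pyridyl member, `[CH2:6]=[CH:2][C@@H:9]([O:1][C:5](=[CH2:3])C)c1cccnc1`, it is a carbon of a six-membered ring that holds one nitrogen, with one ring carbon between that nitrogen and the point of attachment. In the remaining members, `[CH2:6]=[CH:2][C@@H:9]([O:1][C:5](=[CH2:3])C)C1OCCO1` and `[CH2:6]=[CH:2][C@@H:9]([O:1][C:5](=[CH2:3])C)C(OC)OC`, it is a carbon bearing a pair of oxygens, tied into a ring in the former and carried as separate methoxy groups in the latter. Every group sits on an atom of the breaking bond O1-C9, one bond from C2, and none of its own bonds changes as drawn.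

Two questions stay open. How high is the barrier in each member? And which other quantity changes from member to member along with it?

The climb needs a convention: the level is ωB97M-V/def2-TZVP//B3LYP-D3(BJ)/def2-SVP in the gas phase and the energies are given in electronic energy, unless something else is named; a barrier is counted from the reactant at its lowest located minimum. In the calculation, the barrier in electronic energy above the reactant at its lowest located minimum at ωB97M-V/def2-TZVP//B3LYP-D3(BJ)/def2-SVP in the gas phase for the carbamoyl member, 32.6 kcal/mol, and that for the 3-pyridyl member, 32.0 kcal/mol, are about the same. Turning to two members of different kinds, the barrier in electronic energy above the reactant at its lowest located minimum at ωB97M-V/def2-TZVP//B3LYP-D3(BJ)/def2-SVP in the gas phase for the acetyl member, 32.1 kcal/mol, is lower than that for the 1,3-dioxolan-2-yl member, 33.8 kcal/mol. The computed climb for the remaining group comes out as a 33.6 kcal/mol barrier in electronic energy above the reactant at its lowest located minimum at ωB97M-V/def2-TZVP//B3LYP-D3(BJ)/def2-SVP in the gas phase for the dimethoxymethyl member. Across the five members the spread is a range of 1.8 kcal/mol between the lowest and the highest value of the barrier in electronic energy above the reactant at its lowest located minimum at ωB97M-V/def2-TZVP//B3LYP-D3(BJ)/def2-SVP in the gas phase in the series.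

Now the reaction energies. In rising order of the reaction energy in electronic energy between the separate, relaxed molecules of the two sides at ωB97M-V/def2-TZVP//B3LYP-D3(BJ)/def2-SVP in the gas phase: the carbamoyl member, -22.3 kcal/mol; the acetyl member, -20.9 kcal/mol, and the 3-pyridyl member, -20.8 kcal/mol, about the same; the 1,3-dioxolan-2-yl member, -18.7 kcal/mol, and the dimethoxymethyl member, -18.6 kcal/mol, about the same. Does the reaction energy go along with the barrier here? Among the five members, in every pair that differs in both, the lower barrier in electronic energy above the reactant at its lowest located minimum at ωB97M-V/def2-TZVP//B3LYP-D3(BJ)/def2-SVP in the gas phase goes with the lower reaction energy between the separate, relaxed molecules of the two sides.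

The transition state itself comes next. For what follows, the charges are IAO charges and the bond orders are of Wiberg's kind, in the IAO basis, at B3LYP-D3(BJ)/def2-SVP. Of the forming C3-C6 and the breaking O1-C9, which has come further? In the optimised structures, O1-C9 is further along than C3-C6 at the transition state of the carbamoyl member, and at the transition state of the 3-pyridyl member, O1-C9 is further along than C3-C6. Likewise, O1-C9 is further along than C3-C6 at the transition state of the acetyl member, and at the transition state of the dimethoxymethyl member, C3-C6 is less advanced than O1-C9.

How evenly do the bonds change from member to member? In rising order of the synchronicity at the transition state: the acetyl member, 0.64, and the 3-pyridyl member, 0.66, and the carbamoyl member, 0.66, about the same; the dimethoxymethyl member, 0.76, and the 1,3-dioxolan-2-yl member, 0.77, about the same.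

Where on the path does each transition state stand? The transition state of the carbamoyl member is early, the transition state of the acetyl member is early and the transition state of the dimethoxymethyl member is early. For the other two, the transition state of the 1,3-dioxolan-2-yl member is central, and the transition state of the 3-pyridyl member is central. Beside these positions stands the average progress of the bonds: the two forming and breaking bonds have made 42% of their change in bond order on average at the transition state of the 1,3-dioxolan-2-yl member, and the two forming and breaking bonds have made 39% of their change in bond order on average at the transition state of the carbamoyl member.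

One length remains to ask about. How long is the breaking bond O1-C9 at the transition state? The optimised structures have O1-C9 at 1.92 Å, O1-C9 at 1.93 Å at the transition state of the 3-pyridyl member and O1-C9 at 1.89 Å at the transition state of the 1,3-dioxolan-2-yl member. The two remaining members come to O1-C9 at 1.90 Å at the transition state of the acetyl member and O1-C9 at 1.88 Å at the transition state of the dimethoxymethyl member.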